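`COC(OC)[C:2]#[N+:4][S-:3].CS[CH:1]=[CH2:6]`

Look at the two structures as drawn, and begin at C2. What sits on it? In one member it is a dimethoxymethyl group, `COC([C:2]#[N+:4][S-:3])OC`; in the other it is a 2-fluorophenyl ring, `Fc1ccccc1[C:2]#[N+:4][S-:3]`. Everything else is shared. C2 is bonded to N4, N4 is bonded to S3, and the partner in both is methyl vinyl sulfide, `[CH2:6]=[CH:1]SC`, with a methylthio group on C1 and a methylene end at C6. Which bonds must change? C2-C1 and S3-C6 form, C1-C6 drops to a single bond, and C2-N4, drawn triple, is drawn double in the product, `COC(OC)C1=NSC[C@H]1SC`. You end up with a five-membered ring. So the varied group sits directly on an atom that gains a bond.

What would you expect from that change? The forecaster reasoned that the filled orbital of the vinyl sulfide would meet the empty orbital of the dipole. It thought that the 2-fluorophenyl ring would stabilise the dipole by conjugation and that part of this would be sacrificed on bending. The forecaster assumed that the dimethoxymethyl group would offer no such conjugation and would act through the sigma framework. That group should also lower the empty orbital of the dipole and leave less to lose in bending. The forecaster concluded that the dimethoxymethyl member would have the lower barrier and guessed a figure for the gap.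

Barriers are counted from the separated molecules; unless something else is named they are given in electronic energy, in the gas phase, at ωB97M-V/def2-TZVP//B3LYP-D3(BJ)/def2-SVP. On the order of the two members: the blind forecast that the dimethoxymethyl member would have the lower barrier holds: the barrier in electronic energy above the separated molecules at ωB97M-V/def2-TZVP//B3LYP-D3(BJ)/def2-SVP in the gas phase for the dimethoxymethyl member, 7.9 kcal/mol, is lower than that for the 2-fluorophenyl member, 10.9 kcal/mol. The blind forecast of 2.0 kcal/mol for the gap by which the dimethoxymethyl member would lie below the other, both barriers taken in electronic energy above the separated molecules at ωB97M-V/def2-TZVP//B3LYP-D3(BJ)/def2-SVP in the gas phase, came out 1.0 kcal/mol too small, which counts as a hit. Put as one figure, the barrier in electronic energy above the separated molecules at ωB97M-V/def2-TZVP//B3LYP-D3(BJ)/def2-SVP in the gas phase of the dimethoxymethyl member lies 3.0 kcal/mol below that of the 2-fluorophenyl member.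

Now to the transition state. The bond orders are of Wiberg's kind, in the IAO basis, at B3LYP-D3(BJ)/def2-SVP. The varied group stands on C2. The bond to ask about is C2-C1, and then S3-C6. How far has each come in the two members, and how evenly do they move? Across the pair, the two members are about the same in the mean share of their change in bond order that the two forming bonds have made, the share of its change in bond order that C2-C1 has made, the share of its change in bond order that S3-C6 has made and the synchronicity, all at the transition state. Now look inside one member. At the transition state of the 2-fluorophenyl member, S3-C6 and C2-C1 are about equally far along. Where does the saddle point stand on the path? The transition state is early in both members.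

And where does the step end? The reaction energy in electronic energy between the separate, relaxed molecules of the two sides at ωB97M-V/def2-TZVP//B3LYP-D3(BJ)/def2-SVP in the gas phase for the 2-fluorophenyl member, -51.3 kcal/mol, is higher than that for the dimethoxymethyl member, -54.1 kcal/mol. Finally, go back to the barriers: the barrier in electronic energy above the separated molecules at B3LYP-D3(BJ)/def2-SVP in the gas phase for the 2-fluorophenyl member, 6.1 kcal/mol, is higher than that for the dimethoxymethyl member, 2.0 kcal/mol.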